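`C[N:5]1[C@H](C#N)[C@@H:13]1C`
`CN1[C@H:4]([C:1]#[N:2])[C@@H:13]1[CH3:12]`
`C[C@@H]1[N:5]([CH3:14])[C@@H:4]1C#N`

Question: which bonds change in seven rival rearrangements of one substituted three-membered nitrogen ring, how do their saddle points look, and how high are their barriers?

The reactant `C[C@H]1[C@@H](C#N)N1C` is a ring of three atoms, N5, C4 and C13. N5 bears a methyl group whose carbon is C14. C4 bears the hydrogen H4 and the cyano group made of C1 and N2. C13 bears the hydrogen H13 and a methyl group whose carbon is C12.

The fork can be read from the drawn structures. In channel 3, C13-H13 breaks and N5-H13 forms, giving `C[C-:13]1[C@@H](C#N)[NH+:5]1C`. In channel 2, C13-C4 and C12-H12 break while C13-H12 and C12-N2 form, and the product `CN1[CH:4]=[C:1]=[N:2][CH2:12][CH2:13]1` is a ring of six atoms. In channel 1, C4-C1 breaks and C4-N2 forms, giving the isocyanide `[C-:1]#[N+:2][C@@H:4]1[C@H](C)N1C`. In channel 6, C14-H14 and C13-H13 break and H13-H14 forms. In channel 4, C13-C4 and C12-H12 break and N2-H12 forms, giving the open chain `[CH2:12]=[CH:13]N(C)[CH:4]=[C:1]=[NH:2]`. In channel 7, C4-C1 breaks and C1-N5 forms. In channel 5, C14-H14 and C4-H4 break and H4-H14 forms.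

The forecaster reasoned that the cyano shift of channel 1 leaves the ring undisturbed and gives a neutral product, and it expected the smallest barrier there. Channel 4 was expected second, as the forecaster thought that opening the ring would help and that the product is neutral. The forecaster judged that channel 3 would come third, because its charge-separated product should lie high. Channel 7 should come fourth, since the forecaster thought a heavy group harder to shift than a hydrogen. The forecaster argued that channel 2 would be an awkward rearrangement of four bonds, to be placed fifth. The two hydrogen expulsions were expected to be the costliest, and the forecaster reasoned that the neighbouring cyano group would place channel 5 below channel 6.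

For what follows, energies are given in electronic energy at ωB97X-D3/def2-TZVP in the gas phase, unless something else is named, and a barrier is counted from the reactant as the data set optimised it. The energies at ωB97X-D3/def2-TZVP are those of the data set of Grambow, Pattanaik and Green; the set checked for each saddle point that the motion of the imaginary mode fits the bonds that change and reports no path followed down from any of them; bond orders, charges and any energy named at B3LYP-D3(BJ)/def2-SVP are ours, on the data set's geometries. On the ranking: the blind forecast that the barriers would rise in the order channel 1, channel 4, channel 3, channel 7, channel 2, channel 5 and channel 6 does not hold: in rising order of the barrier in electronic energy at ωB97X-D3/def2-TZVP in the gas phase (above the reactant as the data set optimised it): channel 1, 60.9 kcal/mol, and channel 4, 61.6 kcal/mol, about the same; channel 3, 80.2 kcal/mol; channel 7, 81.7 kcal/mol; channel 5, 88.4 kcal/mol; channel 6, 91.8 kcal/mol; channel 2, 93.5 kcal/mol.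

Now each saddle point; the bond orders are of Wiberg's kind, in the IAO basis and the charges are IAO charges, at B3LYP-D3(BJ)/def2-SVP on the data set's geometries. Channel 3 shows N5-H13 at 1.20 Å and C13-H13 at 1.33 Å at the transition state of channel 3, and the transition state of channel 3 is central. Channel 2 has C13-H12 at 1.23 Å and C12-N2 at 2.47 Å and C12-H12 at 1.46 Å and C13-C4 at 2.11 Å at the transition state of channel 2. Among its bonds, C13-C4 is further along than C13-H12 at the transition state of channel 2, and C13-H12 is further along than C12-N2 at the transition state of channel 2. The optimised structure of channel 1 has C4-N2 at 1.85 Å and C4-C1 at 1.73 Å at the transition state of channel 1, and the transition state of channel 1 is central. In channel 6 the geometry has H13-H14 at 0.86 Å and C14-H14 at 1.88 Å and C13-H13 at 1.75 Å at the transition state of channel 6; H13-H14, C14-H14 and C13-H13 are about equally far along at the transition state of channel 6, and the transition state of channel 6 is late. Channel 4 comes with N2-H12 at 1.21 Å and C12-H12 at 1.56 Å and C13-C4 at 1.94 Å at the transition state of channel 4; C12-H12 and C13-C4 are about equally far along at the transition state of channel 4, and the transition state of channel 4 is late. In channel 7 one finds C1-N5 at 1.39 Å and C4-C1 at 1.88 Å at the transition state of channel 7; C1-N5 is further along than C4-C1 at the transition state of channel 7, and the transition state of channel 7 is late. For channel 5, C14-H14 at the transition state of channel 5, 1.85 Å, is longer than C4-H4, 1.68 Å, and the transition state of channel 5 is late.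

The reaction energies are computed as follows, in rising order of the reaction energy in electronic energy at ωB97X-D3/def2-TZVP in the gas phase (between the two sides as the data set optimised them): channel 1, 19.8 kcal/mol; channel 4, 21.5 kcal/mol; channel 2, 38.1 kcal/mol; channel 3, 52.3 kcal/mol; channel 7, 69.7 kcal/mol; channel 5, 72.2 kcal/mol; channel 6, 79.9 kcal/mol.

On the outcome, the barrier in electronic energy at ωB97X-D3/def2-TZVP in the gas phase (above the reactant as the data set optimised it) of channel 4 and that of channel 1 lie 0.7 kcal/mol apart, which counts as about the same. No winner is named among these channels: the data set holds further channels from this reactant that are not told here.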